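How high is the barrier when the central ring of this amide leaves its chair? The drawing is the place to begin. `c1([NH:9][C:6]([C@@H:5]2[CH2:7][CH2:4][C@@H:3]([CH2:2]Sc3oc4ccccc4n3)[CH2:8][CH2:1]2)=O)c(C(C)C)cccc1C(C)C` No bond forms or breaks: this is a cyclohexane ring leaving its chair. The moving part is the all-carbon ring C5-C1-C8-C3-C4-C7, and its two substituents sit on opposite corners. C5 carries the amide carbon C6, whose nitrogen N9 holds a benzene ring with an isopropyl group on each side of the attachment point. C3 carries the methylene C2, and a sulfur links that carbon to a benzoxazole. Coordinates and energies rest on a neural network potential, OrbMol v2. The drawing leaves several things open. Which way do the two arms point at the start, what shape does the ring reach, does the amide arm stay put, and how deep does the ring pucker? C6 on C5 is equatorial and C2 on C3 is equatorial in the starting chair. A chair stands at the start and a twist-boat at the end. C6-C5 turns as well on the way. The ring's puckering amplitude is 0.58 Å in the chair, 0.60 Å at the saddle point and 0.79 Å in the twist-boat. The potential aims to copy ωB97M-V in def2-TZVPD. Now for the question you opened with: what does the step cost? The zero is the starting minimum, with gas-phase electronic energy. The ring pays a climb of 11.7 kcal/mol to the saddle point. The path was followed from a single initial conformer. The twist-boat then faces a return barrier of 6.4 kcal/mol. Counted from the start, the final form is 5.3 kcal/mol higher. The step stops before the inverted chair, which was left out.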